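Notes on one fork, two pairings. Start with the drawing. One partner is `CC[C:6]#[N+:9][N-:3]c1ccccc1`: an ethyl group sits on C6, N9 stands next to it with the formal plus charge, and N3 carries the formal minus charge and a phenyl ring. C6 is joined to N9 by a triple bond as drawn. The other partner is the alkyne `CO[C:1]#[CH:2]`: C1 bears a methoxy group through its oxygen, and C2 bears one hydrogen. So each molecule has two distinct ends.

The ends of the three-atom unit, C6 and N3, each need a partner on the alkyne, and a ring closes through C6, N9, N3 and both alkyne carbons. That leaves two ways to pair the ends. Each product holds a five-membered ring with two adjacent nitrogens.

One way is the substituted carbon at nitrogen path: `CC[C:6]#[N+:9][N-:3]c1ccccc1.CO[C:1]#[CH:2]>>CC[c:6]1[n:9][n:3](-c2ccccc2)[c:1](OC)[cH:2]1`. Here C6-C2 forms and N3-C1 forms, and the methoxy-bearing carbon lands on the phenyl-bearing nitrogen in `CCc1cc(OC)n(-c2ccccc2)n1`. The other way is the substituted carbon at carbon path: `CC[C:6]#[N+:9][N-:3]c1ccccc1.CO[C:1]#[CH:2]>>CC[c:6]1[n:9][n:3](-c2ccccc2)[cH:2][c:1]1OC`. Here C6-C1 forms and N3-C2 forms, and the methoxy-bearing carbon lands beside the ethyl-bearing carbon in `CCc1nn(-c2ccccc2)cc1OC`. The partners are the same on both paths, and the pairing of the ends is what differs.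

The forecaster reasoned that C6 would be the electron-poor end of the three-atom unit and that N3 would be its electron-rich end. The forecaster reasoned that the methoxy group would concentrate electron density on C2 and leave C1 comparatively electron-poor. The forecaster argued that the filled orbital of the alkyne and the empty orbital of the three-atom unit should control the approach through large coefficients at C2 and C6. The forecaster judged that C6 with C2 and N3 with C1 would be the matched pairing, and that C6 with C1 would be a mismatch at both ends. The forecaster expected that the substituted carbon at nitrogen path would have the lower barrier.

Unless something else is named, barriers are counted from the separated molecules and given in electronic energy, in the gas phase, at ωB97M-V/def2-TZVP//B3LYP-D3(BJ)/def2-SVP. The blind forecast that the substituted carbon at nitrogen path would have the lower barrier does not hold: the barrier in electronic energy above the separated molecules at ωB97M-V/def2-TZVP//B3LYP-D3(BJ)/def2-SVP in the gas phase on the substituted carbon at nitrogen path, 7.0 kcal/mol, and that on the substituted carbon at carbon path, 7.1 kcal/mol, are about the same.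

Now each path at its saddle point. A note for reading progress along the way: the bond orders are of Wiberg's kind, in the IAO basis, at B3LYP-D3(BJ)/def2-SVP. Take the substituted carbon at nitrogen path. Its optimised structure has 2.41 Å for C6-C2 and 2.42 Å for N3-C1 at the transition state of the substituted carbon at nitrogen path. C6-C2 and N3-C1 are about equally far along at the transition state of the substituted carbon at nitrogen path. Over on the substituted carbon at carbon path, the saddle point has 2.26 Å for C6-C1 and 2.60 Å for N3-C2 at the transition state of the substituted carbon at carbon path.

Back to the two barriers, set side by side: the barrier in electronic energy above the separated molecules at ωB97M-V/def2-TZVP//B3LYP-D3(BJ)/def2-SVP in the gas phase of the substituted carbon at carbon path and that of the substituted carbon at nitrogen path lie 0.1 kcal/mol apart, which counts as about the same. The substituted carbon at nitrogen path and the substituted carbon at carbon path lie too close to name a winner.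

What do the two saddle points look like next to each other? How far have the forming bonds come on each path? The mean share of their change in bond order that the two forming bonds have made at the transition state of the substituted carbon at nitrogen path, 13%, and that at the transition state of the substituted carbon at carbon path, 15%, are about the same. And how even is the pair of forming bonds at each saddle point? The synchronicity at the transition state of the substituted carbon at carbon path, 0.79, is smaller than that at the transition state of the substituted carbon at nitrogen path, 0.93. Where do the saddle points stand along their paths? The transition state is early in both paths.

Now to the two products: the reaction energy in electronic energy between the separate, relaxed molecules of the two sides at ωB97M-V/def2-TZVP//B3LYP-D3(BJ)/def2-SVP in the gas phase on the substituted carbon at nitrogen path, -116.1 kcal/mol, is lower than that on the substituted carbon at carbon path, -113.2 kcal/mol. A last pair of barriers to keep beside these: the barrier in electronic energy above the separated molecules at B3LYP-D3(BJ)/def2-SVP in the gas phase on the substituted carbon at nitrogen path, 4.1 kcal/mol, and that on the substituted carbon at carbon path, 3.6 kcal/mol, are about the same.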